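Groups at the reacting atoms, as drawn in `CC(C[CH:2](C)C)[C:8](O)=[O:7]>>CC1C[C:2](C)(C)[C:8]1(O)[OH:7]`: C2 is a tertiary carbon carrying two methyl groups, H2 and a methylene link to the rest of the chain, and C8 is the carboxylic acid carbon, carrying a hydroxyl group, the carbonyl oxygen O7 and a methine carbon next door. That methine carbon bears a methyl group of its own and connects to the methylene, so three bonds separate C8 from C2 along the chain. The reactant is a saturated, branched carboxylic acid, and this step runs within that one molecule, with no partner drawn. The steps of its class are taken from two public data sets and computed anew: those in which the same pattern of bonds between the same elements forms, breaks and changes in order.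

Now the bond list for this step. Four bonds change between the named atoms. C2-H2 breaks, and H2 lands on O7, where O7-H2 forms as a new bond. C2-C8 forms in the same step, and C8-O7 drops to a single bond. At the saddle point the reacting atoms form a ring of four atoms. The hydroxyl group already on C8 and the two methyl groups on C2 are spectators as drawn: none of their bonds is on the list. Neither side carries a formal charge.

The product has a new carbocycle with four carbons in it, a cyclobutane, and the methine and methylene carbons of the old chain are two of its members. In the product C2 is a quaternary ring carbon with its two methyl groups, and C8 is a ring carbon bearing two hydroxyl groups, which makes the product a geminal diol.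

Both barriers are electronic energies in the gas phase, counted from the minimum at the reactant end of the path, on geometries from B3LYP-D3(BJ)/def2-SVP. Between M06-2X/def2-TZVP and ωB97M-V/def2-TZVP this step's barrier moves by -0.3 kcal/mol: from 91.7 kcal/mol to 91.4 kcal/mol. Over 95 steps of the class, computed alike, that change has a median of -0.4 kcal/mol; its middle eight tenths run from -1.8 kcal/mol to +0.6 kcal/mol: this step lies inside that span. A small median move, -0.4 kcal/mol: what counts on a next step of this class computed alike is the allowance, 1.4 kcal/mol around the barrier at M06-2X/def2-TZVP with the median added: it held in eight of ten or more of these steps. This step's own sum, 91.3 kcal/mol, misses its barrier at ωB97M-V/def2-TZVP by 0.1 kcal/mol: within the allowance; taken as it is, the barrier at M06-2X/def2-TZVP misses that at ωB97M-V/def2-TZVP by 0.3 kcal/mol; this step is itself among the 95 steps counted.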